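Bonds to make and break, reading `C[C:4]1=[CH:1][C@@H:5](c2cccnc2)[O:9]1>>C[C:4](/[CH:1]=[CH:5]/c1cccnc1)=[O:9]` from left to right: O9-C5 breaks, O9-C4 rises to a double bond, C1-C5 rises to a double bond, C4-C1 drops to a single bond. The step drawn here, read from left to right, is a four-electron ring opening of a 2H-oxete.

Bookkeeping for later me: one bond breaks outright, and no bond forms between atoms that were apart. The other three changes are changes of order on bonds that already exist.

Now the structures. The reactant holds a four-membered ring of three carbons and one oxygen. Going round it, C4 is joined to C1 by the drawn double bond, C1 to C5, C5 to O9, and O9 back to C4. C4 also carries the methyl group. C1 carries one hydrogen. C5 carries one hydrogen and the pyridine ring, with one carbon between the attachment point and the ring nitrogen. C5 is the stereocentre of the drawn reactant.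

The product is open-chain, with the pyridine ring as its only ring. C4 is now a ketone carbon, bearing the methyl group and double-bonded to O9. The C1-C5 double bond is drawn trans, with C4 and the pyridine ring on opposite sides, and C5 is no longer a stereocentre. Put side by side, C5 trades its bond to O9 for the double bond to C1, and C4 trades its double bond to C1 for the double bond to O9. The methyl group and the pyridine ring stay off the list of changes.

What I want to know: how high is the barrier, and where does the energy stand at the far end? Where along the bond changes does the transition state lie? Does the change come in one stage or in several? How far has O9-C5 gone at points along the way?

Conventions for everything below: unless something else is named, an energy here is an electronic energy at B3LYP-D3(BJ)/def2-SVP in the gas phase, and a barrier is counted from the minimum at the reactant end of the path. Bond orders are Wiberg bond orders in the IAO basis.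

The bond to watch is O9-C5, the ring bond that goes, with C5 at one end and O9 at the other. 49% into the stretch of the path in which the bonds change, the electronic energy at B3LYP-D3(BJ)/def2-SVP in the gas phase stands at 17.6 kcal/mol above the minimum at the reactant end of the path; O9-C5 is 1.93 Å long (bond order 0.57).

Next, the same bond at the top of the climb. 55% into that stretch the energy stands at 18.0 kcal/mol; O9-C5 is 1.97 Å long (bond order 0.50).

Where does that put the transition state? The transition state comes at 55% of the stretch of the path in which the bonds change. Judged by how far the bond changes have come, the transition state is central. For the breaking bond, O9-C5 reaches half of its change at 57% of the stretch of the path in which the bonds change.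

And one stage or several? Along the path the bonds change in one stage.

How high is the pass? The climb comes out as a barrier of 18.0 kcal/mol in electronic energy above the minimum at the reactant end of the path at B3LYP-D3(BJ)/def2-SVP in the gas phase. Beside it stands a barrier of 21.8 kcal/mol in electronic energy above the minimum at the reactant end of the path at ωB97M-V/def2-TZVP//B3LYP-D3(BJ)/def2-SVP in the gas phase.

Past the top, O9-C5 is again the bond to look at. 75% into the stretch of the path in which the bonds change, the electronic energy at B3LYP-D3(BJ)/def2-SVP in the gas phase stands at 14.4 kcal/mol above the minimum at the reactant end of the path; O9-C5 is 2.12 Å long (bond order 0.26). The point at 75% of that stretch is not the path's end: its energy stands 46.1 kcal/mol above the minimum at the product end of the path. The step comes out with a -31.7 kcal/mol reaction energy in electronic energy between the minima at the two ends of the path at B3LYP-D3(BJ)/def2-SVP in the gas phase.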